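Exam question: for the step below, how high is the barrier at each of three levels of theory applied to one set of structures, and how far do those values lie apart? In the step `FC(F)[CH2:8][OH:7].N#Cc1ccc([C:4](C(F)F)=[O:3])cc1>>FC(F)[CH:8]=[O:7].N#Cc1ccc([C@H:4](C(F)F)[OH:3])cc1`, C8 carries O7 with its hydrogen H7, the hydrogen H8, a second hydrogen and a difluoromethyl group. C4 is the carbonyl carbon, double-bonded to O3, and it carries a difluoromethyl group and a benzene ring with a cyano group in the para position. Reading across the arrow, H8 moves from C8 to C4 and H7 moves from O7 to O3. H8-C8 and O7-H7 break, while H8-C4 and H7-O3 form. C8-O7 rises to a double bond in the aldehyde `O=CC(F)F`. C4-O3 drops to a single bond in the alcohol `N#Cc1ccc([C@@H](O)C(F)F)cc1`. The step drawn here, read from left to right, is an uncatalysed transfer of two hydrogens from an alcohol to a carbonyl group.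

The saddle point of this step and the minima on both sides were optimised at B3LYP-D3(BJ)/def2-SVP; every other level is a single point on those geometries. Unless the sentence names something else, read every energy as electronic energy at B3LYP-D3(BJ)/def2-SVP in the gas phase and every barrier as measured from the separated molecules. What does going from that level to B3LYP-D3(BJ)/def2-TZVP do to the barrier? And what does going to M06-2X/6-311+G(d,p) do?

Start with the level that changes the basis set alone. With B3LYP-D3(BJ)/def2-SVP as the reference, B3LYP-D3(BJ)/def2-TZVP//B3LYP-D3(BJ)/def2-SVP gives a barrier, counted from the separated molecules, that is 7.7 kcal/mol higher, in electronic energy in the gas phase. Then comes the level that changes both functional and basis set. With B3LYP-D3(BJ)/def2-SVP as the reference, M06-2X/6-311+G(d,p)//B3LYP-D3(BJ)/def2-SVP gives a barrier, counted from the separated molecules, that is 10.0 kcal/mol higher, in electronic energy in the gas phase. For the barriers themselves, one set of structures, the saddle point and the minima on both sides as optimised at B3LYP-D3(BJ)/def2-SVP, gives a barrier in electronic energy above the separated molecules in the gas phase of 22.5 kcal/mol at B3LYP-D3(BJ)/def2-SVP, 30.2 kcal/mol at B3LYP-D3(BJ)/def2-TZVP and 32.5 kcal/mol at M06-2X/6-311+G(d,p).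

Now the two sides of the step: what separates the relaxed molecules on the left from those on the right? The calculation gives a reaction energy of 6.6 kcal/mol in electronic energy between the separate, relaxed molecules of the two sides at B3LYP-D3(BJ)/def2-SVP in the gas phase. Next stands a reaction energy of 6.7 kcal/mol in electronic energy between the separate, relaxed molecules of the two sides at B3LYP-D3(BJ)/def2-TZVP//B3LYP-D3(BJ)/def2-SVP in the gas phase. The remaining entry is a reaction energy of 5.6 kcal/mol in electronic energy between the separate, relaxed molecules of the two sides at M06-2X/6-311+G(d,p)//B3LYP-D3(BJ)/def2-SVP in the gas phase.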